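`C/[N:6]=[N+:7](\C)[N-:8]C(=O)C(F)F.Br[C:2]#[CH:1]>>C[N:6]1[N:7](C)[N:8](C(=O)C(F)F)[CH:1]=[C:2]1Br`

`C/[N:6]=[N+:7](\C)[N-:8]C(=O)C(F)F.C[C:2]#[CH:1]>>C[N:6]1[N:7](C)[N:8](C(=O)C(F)F)[CH:1]=[C:2]1C`

The pair shown is made of two reactions of a single class: each time, from left to right as drawn, a 1,3-dipolar cycloaddition of an azimine to an alkyne.

The single change between the two structures is the group on C2 of the alkyne: the bromo member has a bromine atom there, the methyl member a methyl group. On the left-hand side of each member stand two separate molecules. One is the alkyne, with C1 carrying a hydrogen and joined to C2 by a triple bond. The other is the azimine, an open chain of three nitrogens, N6, N7 and N8, with a methyl group on N6, a methyl group on N7 and a difluoroacetyl group on N8; N7 carries a positive formal charge and N8 a negative one. On the right-hand side of each member stands one uncharged molecule, a five-membered ring of N6, N7, N8, C1 and C2. Two bonds are new there, N6-C2 and N8-C1. No bond is gone outright: C2-C1 is a double bond on the right and N6-N7 a single bond, where the left has a triple and a double bond. On the left the changed group sits directly on C2, the alkyne carbon that N6 is bonded to on the right. On the right it sits on that same atom, in the ring, with N6 and C1 as neighbours.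

The four reaction energies are computed at B3LYP-D3(BJ)/def2-SVP for the gas phase; either member's reaction energy is a difference between the separate, relaxed molecules of the two sides: right-hand side less left-hand side; lower means more negative or less positive, and a lower member is named only where the two differ by more than 1.0 kcal/mol; reactants and products keep the structures optimised at B3LYP-D3(BJ)/def2-SVP, where their harmonic frequencies are computed as well; a molecule's zero-point-corrected energy takes in, beside the electronic energy, the energy that its harmonic vibrations keep at absolute zero. In electronic energy the bromo member shows a reaction energy of -70.1 kcal/mol, the methyl member one of -62.0 kcal/mol; the two differ by 8.1 kcal/mol, with the bromo member the lower. The bromo member's reaction energy in the zero-point-corrected energy amounts to -66.2 kcal/mol, the methyl member's to -57.7 kcal/mol, so that the bromo member lies 8.5 kcal/mol lower. The difference, the methyl member's reaction energy less the bromo member's, is what a formal exchange would cost or give: the methyl member's reaction forwards together with the bromo member's backwards. The shifts from electronic energy to the zero-point-corrected energy are +3.9 kcal/mol (the bromo member) and +4.3 kcal/mol (the methyl member); the difference reads +8.1 kcal/mol in electronic energy and +8.5 kcal/mol in the zero-point-corrected energy and so changes by 0.4 kcal/mol. Within the class (590 counted pairs from 390 reactions), signs aside, the median is 4.0 kcal/mol for a reaction energy's shift and 0.2 kcal/mol for a difference's change, and 0.4 kcal/mol bounds the change in eight pairs out of ten; a lower member can be named in electronic energy in 463 pairs: in the zero-point-corrected energy the same member is lower in 447, the other in none, and the call is too close in 16; the pairs counted for the class include this pair. If a pair is a new one of this class, estimate the difference in the zero-point-corrected energy by the one in electronic energy; eight times out of ten the two lie within 0.4 kcal/mol; of the 463 ranked pairs the ranking survives in 447; one reaction energy alone shifts by 4.0 kcal/mol in the median, at least double the 0.2 kcal/mol of a difference; what is measured is the change of the kind of energy, not the error of the harmonic treatment. This pair: a change of 0.4 kcal/mol in the difference, within the 0.4 kcal/mol that covers eight pairs in ten; the ranking is the same both times: the bromo member lies lower in electronic energy and in the zero-point-corrected energy.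

How often such an estimate holds was counted on some computed cases of the class; for further cases it may hold less often.

With the geometries unchanged, a better level, ωB97M-V/def2-TZVP, gives electronic reaction energies of -67.0 kcal/mol for the bromo member and -59.0 kcal/mol for the methyl member.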